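Which bonds have to be made and broken between the labelled atoms in `C[C:8]1(C)[C:9](=O)[CH:5]=[C:4]1Cl>>C[C:8](C)=[C:4](Cl)[CH:5]=[C:9]=O`, and how high is the barrier of this step?

As drawn, from left to right, this step is an electrocyclic ring opening of a cyclobutenone to a vinylketene.

The one bond that has to break is C9-C8. No bond is made between two atoms that were unbonded in the reactant; the other three changes are changes of bond order. C9-C5 rises to a double bond. C4-C8 rises to a double bond. C5-C4 drops to a single bond. Four bonds change in all, and every one of them lies in the ring of the reactant.

The reactant is a neutral four-membered carbon ring that runs C8, C9, C5, C4 and back to C8. C8 is a saturated ring carbon: it bears two methyl groups and no hydrogen, and its two remaining single bonds go to C9 and C4. C9 is the ketone carbon, with a double bond to oxygen and single bonds to C8 and C5. C5 bears the one hydrogen of the ring and has its double bond to C4. C4 bears the chlorine atom.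

The product, `C[C:8](C)=[C:4](Cl)[CH:5]=[C:9]=O`, is an open chain with no ring, and it has the same six carbon atoms. New in it is C9 with two double bonds, one to C5 and one to oxygen, and a carbon-carbon double bond from C4 to the dimethyl-substituted C8. As drawn, the bonds to oxygen, chlorine, hydrogen and the methyl carbons stay as they are.

Electronic energies in the gas phase, barriers from the minimum at the reactant end of the path; both levels on geometries from B3LYP-D3(BJ)/def2-SVP.

This step's barrier reads 28.5 kcal/mol at M06-2X/def2-TZVP and 29.6 kcal/mol at ωB97M-V/def2-TZVP, a move by +1.1 kcal/mol.

The class's own record, 95 steps computed alike: a median move of +1.0 kcal/mol, eight of ten from +0.6 kcal/mol to +1.5 kcal/mol: this step lies inside that span.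

A next step of this class computed alike: its barrier at M06-2X/def2-TZVP plus the class's median, give or take 0.5 kcal/mol, is what to expect at ωB97M-V/def2-TZVP: it held in eight of ten or more of these steps.

For this step the sum is 29.5 kcal/mol and the barrier at ωB97M-V/def2-TZVP 29.6 kcal/mol: 0.1 kcal/mol apart, within the allowance; with nothing added the two barriers lie 1.1 kcal/mol apart; this step is itself among the 95 steps counted.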